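Read the drawing by its groups: a methyl ketone and a carbon-carbon double bond with an amino group on each of its carbons share one chain, joined by a single methylene: `C[C:4](C/[C:2](N)=[CH:5]/N)=[O:9]>>C[C@:4]12C[C@@:2]1(N)[C@H:5](N)[O:9]2`. A carbon-carbon bond forms, a carbon-oxygen bond forms, a carbon-carbon double bond becomes a single bond and a carbon-oxygen double bond becomes a single bond: this step and the other members of its class, steps that start from one molecule, taken from a public data set and computed anew, share this pattern of bonds. Membership goes by the changing bonds and by which of them share an atom, not by what else the molecule bears; the largest member has 9 non-hydrogen atoms.

C4 is the ketone carbon: it carries the methyl group and the methylene, and it is double-bonded to O9. C2 is the alkene carbon attached to that methylene, and it bears one amino group. C5, the other alkene carbon, bears the second amino group and one hydrogen. C4-C2 forms across the methylene. C5-O9 forms between the alkene carbon that bears the hydrogen and the ketone oxygen. C2-C5 drops to a single bond, and C4-O9 drops to a single bond. The product is a bicycle with two new rings sharing C4-C2: a three-membered carbon ring of C4, the methylene and C2, and a four-membered ring of C4, C2, C5 and O9. C4 and C2 are the two fusion carbons, with the methyl group on C4 and an amino group on C2; C5 bears oxygen, an amino group and one hydrogen.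

Both barriers are electronic energies in the gas phase, counted from the minimum at the reactant end of the path, on geometries from B3LYP-D3(BJ)/def2-SVP. 55.1 kcal/mol at M06-2X/def2-TZVP, 54.3 kcal/mol at ωB97M-V/def2-TZVP: this step's barrier moves by -0.8 kcal/mol between the two. The 118 steps of its class computed alike show -1.8 kcal/mol in the median for that change, eight of ten between -2.7 kcal/mol and -0.7 kcal/mol: this step lies inside that span. For a next step computed alike expect the barrier at ωB97M-V/def2-TZVP within 1.1 kcal/mol of its barrier at M06-2X/def2-TZVP plus the class's median: in the class itself that held for eight of ten or more of the steps. If nothing is added, this step's barrier at M06-2X/def2-TZVP is 0.8 kcal/mol off the one at ωB97M-V/def2-TZVP; once the median is added the distance is 1.0 kcal/mol (the sum: 53.3 kcal/mol): within the allowance; for this one step adding the median widens the miss. This step is itself among the 118 steps counted.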